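`Br[C:7]#[N+:8][O-:6].Cc1cccc(/[CH:9]=[N:5]/C)c1`

Bromine sits directly on C7, the carbon end of the nitrile oxide `[O-:6][N+:8]#[C:7]Br`, and C7 carries nothing else beyond its triple bond to N8. N8 bears the formal positive charge and is bonded to O6, which bears the formal negative charge and has no other neighbour. In the imine `C/[N:5]=[CH:9]/c1cccc(C)c1`, a methyl group sits on N5, while C9 carries one hydrogen and a phenyl ring. That ring has a methyl group of its own, meta to the ring carbon attached to C9. With its atoms labelled, the whole reaction is `Br[C:7]#[N+:8][O-:6].Cc1cccc(/[CH:9]=[N:5]/C)c1>>Cc1cccc([C@@H:9]2[O:6][N:8]=[C:7](Br)[N:5]2C)c1`. As drawn, from left to right, this step is a 1,3-dipolar cycloaddition of a nitrile oxide to an imine.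

The chain C7, N8, O6 reacts through its two end atoms, and the imine reacts through both atoms of its double bond. The pairing as drawn joins the carbon end of the chain to the imine nitrogen and the oxygen end to the imine carbon: C7-N5 forms and O6-C9 forms. C7-N8, drawn as a triple bond in the nitrile oxide, is a double bond in the product, and N5-C9 drops to a single bond. Neither formal charge remains in the product as drawn. New in the product is a ring of five atoms, closed by C7-N5 and O6-C9. C7 now bears bromine, N5 and its double bond to N8, and N5 bears its methyl group and two ring bonds. C9 bears O6, N5, the hydrogen and the aryl ring, and it is a stereocentre, drawn with one configuration.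

Both barriers are electronic energies in the gas phase, counted from the separated molecules, on geometries from B3LYP-D3(BJ)/def2-SVP. Between B3LYP/def2-SVP and B3LYP-D3(BJ)/def2-SVP this step's barrier moves by -8.7 kcal/mol: from 12.3 kcal/mol to 3.6 kcal/mol. Over 50 steps of the class, computed alike, that change has a median of -7.6 kcal/mol; its middle eight tenths run from -9.2 kcal/mol to -5.6 kcal/mol: this step lies inside that span. What to allow for on a next step of this class computed alike: 2.0 kcal/mol around the barrier at B3LYP/def2-SVP with the class's median added, as in eight of ten or more of these steps. This step's own sum, 4.7 kcal/mol, misses its barrier at B3LYP-D3(BJ)/def2-SVP by 1.1 kcal/mol: within the allowance; with nothing added the two barriers lie 8.7 kcal/mol apart; this step is one of the 50 steps counted.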